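How high is the barrier for this step? I turn to the drawing. `[Pd+:4](<-[P:5](C)(C)C)([c:1]1c(nn(c1-c1ccccc1)-c1scc(C(O)=O)n1)-c1ccccc1)<-[OH:2][B-:3]([c:6]1ccc(F)cc1)(O)O>>[Pd:4](<-[P:5](C)(C)C)(<-[OH:2][B:3](O)O)([c:1]1c(-c2ccccc2)nn(-c2scc(n2)C(=O)O)c1-c1ccccc1)[c:6]1ccc(cc1)F` The neural network potential OrbMol v2 provided energies and coordinates. I read the left side first. Pd4 holds C1, a ring carbon of a pyrazole. Both ring neighbours of C1 carry a phenyl group. One ring nitrogen of that pyrazole carries a thiazole, joined through the thiazole carbon between its sulfur and its nitrogen. The thiazole also bears a carboxylic acid. Pd4 carries trimethylphosphine through P5. O2 is a hydroxy oxygen. It gives both electrons to Pd4 and also sits on B3. I look at boron now. B3 holds two further hydroxy groups and a fluorophenyl ring. The fluorine sits across that ring from C6. The drawing puts a plus charge on Pd4 and a minus charge on B3. On the right side both charges are gone, and Pd4 holds one extra group. Which group moves? C6 leaves B3 for Pd4. I can name the step now. The drawing shows a transmetalation from a bound boronate. Where does the moving ring stand when the step begins? At the start C6 is bound to B3 and already reaches the fourth site on Pd4. How do the groups sit round the metal at the top of the climb? Around Pd4, C6 faces P5 and O2 faces C1 in the transition state. The angle C1-Pd4-O2 passes from 173° before the step to 168° at the transition state and to 176° after the step. At the saddle point the angle C1-Pd4-C6 comes to 92°; it is 106° before the step and 85° after the step. How far has the transfer gone by then? Pd4-C6 passes from 2.34 Å before the step to 2.13 Å at the saddle and to 2.04 Å after the step. C6-B3 passes from 1.65 Å before the step to 2.02 Å at the transition state. What happens to the boron centre? The total of the angles between the oxygens at B3 moves from 328° through 344° at the transition state to 360°. B3-O2 passes from 1.57 Å through 1.49 Å at the transition state to 1.40 Å. And what about the phosphine? Pd4-P5 runs from 2.23 Å through 2.30 Å at the saddle to 2.37 Å. I have the shapes at all three points. I turn to the energies. Gas-phase electronic energy is meant, counted from the first minimum. I answer my opening question with this: the step demands a climb of 10.0 kcal/mol to the saddle point. The barrier belongs to a single initial conformer. The end lies 6.4 kcal/mol below the start. From the end, I read a barrier of 16.4 kcal/mol for the way back. The potential aims to copy ωB97M-V with def2-TZVPD. I take these values as they stand, for this one arrangement. No further arrangement of the groups round palladium was computed.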